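`CC/[CH:8]=[CH:6]/[CH:2]=[CH2:5].CO/[CH:9]=[CH:7]/C#N`

Both reactions use the same dienophile, `CO/[CH:9]=[CH:7]/C#N`, with a cyano group on C7 and a methoxy group on C9. Both also use a diene chain of the same four carbons, running C5, C2, C6, C8, with a bare methylene end at C5. The ethyl case is drawn in full as `CC/[CH:8]=[CH:6]/[CH:2]=[CH2:5].CO/[CH:9]=[CH:7]/C#N>>CC[C@@H:8]1[CH:6]=[CH:2][CH2:5][C@@H:7](C#N)[C@@H:9]1OC`.

Which bonds have to change? Two bonds form in the same step, C5-C7 and C8-C9, and the reacting atoms make a ring of six atoms. In the drawing, C5-C2, C6-C8 and C7-C9 each drop to a single bond, and C2-C6 rises to a double bond. Both transition states are exo, with the cyano group as the reference.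

What differs? Only the group on C8. The ethyl member has the diene `CC/[CH:8]=[CH:6]/[CH:2]=[CH2:5]`, and the ethylthio member has the diene `CCS/[CH:8]=[CH:6]/[CH:2]=[CH2:5]`, where sulfur is bound directly to C8. C8 is itself a reacting atom, one end of the new bond C8-C9.

What does that one group do to the barrier? Here energies are given in electronic energy at ωB97M-V/def2-TZVP//B3LYP-D3(BJ)/def2-SVP in the gas phase and a barrier is counted from the separated molecules, unless something else is named. In the calculation, going from the ethyl member to the ethylthio member lowers the barrier in electronic energy above the separated molecules at ωB97M-V/def2-TZVP//B3LYP-D3(BJ)/def2-SVP in the gas phase by 4.1 kcal/mol, from 26.1 kcal/mol to 22.0 kcal/mol.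

What do the two transition states look like? For what comes now, by bond order is meant the Wiberg bond order in the IAO basis, by charge the IAO charge, at B3LYP-D3(BJ)/def2-SVP. The group sits on C8, so the bond to ask about at the outset is C8-C9. C8-C9 at the transition state of the ethylthio member, 2.26 Å, is longer than that bond at the transition state of the ethyl member, 2.13 Å.

And the new bond at the other end of the diene, C5-C7? C5-C7 at the transition state of the ethylthio member, 2.16 Å, is shorter than that bond at the transition state of the ethyl member, 2.28 Å.

How do the two new bonds compare inside each member? In the optimised structures, C5-C7 at the transition state of the ethyl member, 2.28 Å, is longer than C8-C9, 2.13 Å. Turning to the other member, C8-C9 at the transition state of the ethylthio member, 2.26 Å, is longer than C5-C7, 2.16 Å.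

Where along the path does each saddle point stand? The transition state of the ethyl member is central, and the transition state of the ethylthio member is early.

What charge do the reacting carbons carry? On the atom with the varied group, the charge on C8 at the transition state of the ethyl member, -0.11 e, is more positive than that at the transition state of the ethylthio member, -0.26 e. Across the forming bond at the other end, the charge on C7 at the transition state of the ethylthio member, -0.22 e, is more positive than that at the transition state of the ethyl member, -0.25 e. For the remaining two atoms, the two members are about the same in the charge on C5 and the charge on C9, all at the transition state.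

Where does each step end? The reaction energy in electronic energy between the separate, relaxed molecules of the two sides at ωB97M-V/def2-TZVP//B3LYP-D3(BJ)/def2-SVP in the gas phase for the ethyl member, -39.9 kcal/mol, and that for the ethylthio member, -39.0 kcal/mol, are about the same.

And the barriers at the level of the geometries? The barrier in electronic energy above the separated molecules at B3LYP-D3(BJ)/def2-SVP in the gas phase for the ethyl member, 20.4 kcal/mol, is higher than that for the ethylthio member, 16.3 kcal/mol.

Does the C8-C9 distance at the transition state go along with the barrier here?

In this pair the lower barrier in electronic energy above the separated molecules at ωB97M-V/def2-TZVP//B3LYP-D3(BJ)/def2-SVP in the gas phase goes with the longer C8-C9 distance at the transition state.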